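What can be read off the drawing before any number is asked for? The reactant `[H]/N=C(/N[CH2:6]C)[C:5]#[N:1]` has a central carbon that bears an imine group, a cyano group and an amine nitrogen. The cyano group is C5 with N1. The amine nitrogen carries an ethyl group whose methylene carbon is C6, and H6 is one of the hydrogens on C6; a methyl group is the other neighbour of C6. In the product `[H]/N=C1/N[C@H:6](C)/[C:5]1=[N:1]\[H]` a ring of four atoms holds C6, C5, the central carbon and the amine nitrogen. Which bonds must change? C6-C5 forms, N1-H6 forms, and C6-H6 breaks. The reacting atoms C6, H6, N1 and C5 make a ring of four at the saddle point.

What would one say without a calculation? The forecaster reasoned that a four-centre hydrogen transfer should force a bent arrangement at the hydrogen and should be costly. It reasoned that closing a small ring while the cyano group stays partly linear would add to the cost, and that the amine nitrogen and the cyano group could help only slightly. The forecaster pictured the hydrogen near the middle of its transfer. It expected the carbon-carbon contact to be stretched beyond a single bond but closer than in the reactant. The forecaster judged that so stretched a heavy-atom contact would carry a small share of its final bond order, so that the new bond to hydrogen should be the more advanced of the two forming bonds.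

The saddle point and the energies at ωB97X-D3/def2-TZVP are those of the data set of Grambow, Pattanaik and Green: electronic energies in the gas phase, each side as the set optimised it. The set checked that the motion of the imaginary mode fits the bonds that change and reports no path followed down from the saddle point. Bond orders (Wiberg, IAO basis) and IAO charges are ours, at B3LYP-D3(BJ)/def2-SVP on the set's geometries, as is any energy named at that level.

How long are the three bonds at the saddle point? The calculation gives 2.00 Å for C6-C5 and 1.34 Å for N1-H6 and 1.71 Å for C6-H6 at the transition state. On the carbon-carbon distance: the forecast of 2.05 Å for C6-C5 was 0.05 Å too long, which counts as a hit. On the distance from nitrogen to hydrogen: the forecast of 1.35 Å for N1-H6 was 0.01 Å too long, which counts as a hit.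

How far has each bond come? For the breaking bond, C6-H6 has made 86% of its change in bond order. For the two forming bonds, C6-C5 has made 33% of its change in bond order, and N1-H6 has made 29% of its change in bond order. In the calculation, at the transition state, C6-H6 is further along than C6-C5, and C6-H6 is further along than N1-H6 at the transition state. On the two forming bonds: the blind forecast that N1-H6 would be further along than C6-C5 at the transition state stays open: the calculation does not settle it.

Where does H6 stand in charge when it is held by bond orders like these? The calculation gives a charge of 0.13 e on H6 in the reactant and a charge of 0.39 e on H6 at the transition state.

Does the saddle point look like one side? Over the three bonds, on average the three forming and breaking bonds stand at 49% of their change in bond order, and this is a central transition state.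

How high is the climb? The calculation gives a 99.9 kcal/mol barrier above the reactant. On that height: the blind forecast of 58.0 kcal/mol for the barrier was 41.9 kcal/mol too low. How do the two sides compare? The calculation gives a 14.1 kcal/mol reaction energy. For the way back it gives a reverse barrier above the product that comes to 85.8 kcal/mol.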